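Two molecules stand on the left of `C1C[N+:8]([O-:4])=[CH:5]C1.c1coc(C[C:7]#[CH:3])n1>>c1coc(C[C:7]2=[CH:3][C@H:5]3CCC[N:8]3[O:4]2)n1`. In the five-membered ring of the first, N8 bears O4 and is doubly bonded to C5, a ring carbon with one hydrogen. N8 carries the formal positive charge and O4 the formal negative one. In the second molecule, C3 is the terminal alkyne carbon with its hydrogen, and C7 bears a methylene group that links it to an oxazole ring. The step drawn here, read from left to right, is a 1,3-dipolar cycloaddition of a nitrone to an alkyne. On the right, C5-C3 and O4-C7 form, C5-N8 drops to a single bond and C3-C7 drops to a double bond. The product carries a new five-membered ring of C3, C5, N8, O4 and C7.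

The forecaster reasoned that neither partner carried a strongly activating group. It judged that the methylene insulated the oxazole ring from the alkyne. The locked ring of the nitrone was thought to lower the distortion cost. The forecaster expected easy approach at the nitrone carbon. Bending the linear triple bond was expected to need more distortion, so the barrier should lie above that of a simple alkene partner. For the energy of the whole step, the forecaster reasoned that exchanging the triple bond and the carbon-nitrogen double bond for two new single bonds and a carbon-carbon double bond would be strongly exothermic. It expected the new bicyclic framework and the lost dipolar stabilisation of the nitrone to take some of that back.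

Unless the sentence names something else, read every energy as electronic energy at ωB97M-V/def2-TZVP on geometries from B3LYP-D3(BJ)/def2-SVP in the gas phase and every barrier as measured from the separated molecules. The calculation places the saddle point at a barrier of 9.8 kcal/mol at ωB97M-V/def2-TZVP//B3LYP-D3(BJ)/def2-SVP in the gas phase, in electronic energy, above the separated molecules. The blind forecast of 14.0 kcal/mol for the barrier in electronic energy above the separated molecules at ωB97M-V/def2-TZVP//B3LYP-D3(BJ)/def2-SVP in the gas phase lies 4.2 kcal/mol over the calculated value.

That number belongs to one method, and the geometries can be kept while the method changes. One set of structures, the saddle point and the minima on both sides as optimised at B3LYP-D3(BJ)/def2-SVP, gives a barrier in electronic energy above the separated molecules in the gas phase of 4.6 kcal/mol at B3LYP-D3(BJ)/def2-SVP, 4.5 kcal/mol at B3LYP-D3(BJ)/6-31G(d), 12.6 kcal/mol at ωB97X-D/def2-TZVP and 9.8 kcal/mol at ωB97M-V/def2-TZVP. Two comparisons start from the level that supplied the geometries. In electronic energy in the gas phase, the change from B3LYP-D3(BJ)/def2-SVP to B3LYP-D3(BJ)/6-31G(d)//B3LYP-D3(BJ)/def2-SVP moves the barrier, counted from the separated molecules, by 0.1 kcal/mol: the two values count as about the same. Next, in electronic energy in the gas phase, the change from B3LYP-D3(BJ)/def2-SVP to ωB97X-D/def2-TZVP//B3LYP-D3(BJ)/def2-SVP raises the barrier, counted from the separated molecules, by 8.0 kcal/mol.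

The continuum media come last. For toluene, at B3LYP-D3(BJ)/def2-SVP, in electronic energy, a conductor-like polarizable continuum model of toluene in place of the gas phase raises the barrier, counted from the separated molecules, by 2.6 kcal/mol, and at B3LYP-D3(BJ)/def2-SVP, in electronic energy, the SMD (solvation model based on density) continuum model of toluene in place of the gas phase raises the barrier, counted from the separated molecules, by 2.6 kcal/mol. For acetonitrile, at B3LYP-D3(BJ)/def2-SVP, in electronic energy, a conductor-like polarizable continuum model of acetonitrile in place of the gas phase raises the barrier, counted from the separated molecules, by 4.7 kcal/mol, and at B3LYP-D3(BJ)/def2-SVP, in electronic energy, the SMD (solvation model based on density) continuum model of acetonitrile in place of the gas phase raises the barrier, counted from the separated molecules, by 4.0 kcal/mol.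

What remains is where the step leads. The path ends with a -44.6 kcal/mol reaction energy at ωB97M-V/def2-TZVP//B3LYP-D3(BJ)/def2-SVP in the gas phase, in electronic energy, between the minima at the two ends of the path. The geometry's own level gives a -40.2 kcal/mol reaction energy at B3LYP-D3(BJ)/def2-SVP in the gas phase, in electronic energy, between the minima at the two ends of the path. The two sides as separate molecules show a -53.1 kcal/mol reaction energy at ωB97M-V/def2-TZVP//B3LYP-D3(BJ)/def2-SVP in the gas phase, in electronic energy, between the separate, relaxed molecules of the two sides. The blind forecast of -41.0 kcal/mol for the reaction energy in electronic energy between the separate, relaxed molecules of the two sides at ωB97M-V/def2-TZVP//B3LYP-D3(BJ)/def2-SVP in the gas phase lies 12.1 kcal/mol over the calculated value.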